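`[N-:3]=[N+:4]=[O:6].C1CC1[CH:5]=[CH2:7]>>C1CC1[C@@H:5]1[N:3]=[N:4][O:6][CH2:7]1`

`[N-:3]=[N+:4]=[O:6].CNC(=O)[CH:5]=[CH2:7]>>CNC(=O)[C@@H:5]1[N:3]=[N:4][O:6][CH2:7]1`

One class holds both reactions shown: taken from left to right as drawn, either one is a 1,3-dipolar cycloaddition of nitrous oxide to an alkene.

The single change between the two structures is the group on C5, an atom whose bonds change: the cyclopropyl member carries a cyclopropyl group there, the methylcarbamoyl member a methylcarbamoyl group. On the left-hand side of each reaction stand two separate molecules: nitrous oxide, the chain of N3, N4 and O6, and the alkene with its double bond C5-C7. On the right-hand side stands one molecule, with a five-membered ring of C5, N3, N4, O6 and C7. That ring has two bonds that the left-hand side lacks: O6-C7 and N3-C5. C5-C7 drops to a single bond, O6-N4 drops to a single bond, and the formal charges on N3 and N4 are gone. On the left-hand side the changed group sits on the alkene carbon C5; on the right-hand side it sits on the ring carbon C5, which is bonded to N3 and C7.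

Which member has the lower, that is the more negative, reaction energy is said only for differences above 1.0 kcal/mol; one definition serves both members: right-hand side less left-hand side, taken between the separate, relaxed molecules of the two sides; the same structures, those optimised in the gas phase, are used in both media; neither the kind of energy nor the level changes: each number is an electronic reaction energy at B3LYP-D3(BJ)/def2-SVP.

The reaction energies in the gas phase are -6.8 kcal/mol (the cyclopropyl member) and -8.3 kcal/mol (the methylcarbamoyl member): the methylcarbamoyl member is lower in reaction energy by 1.5 kcal/mol.

In a conductor-like polarizable continuum model of toluene the reaction energy of the cyclopropyl member is -7.8 kcal/mol and that of the methylcarbamoyl member -8.1 kcal/mol, 0.3 kcal/mol from each other: no lower member is named.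

Subtracting the cyclopropyl member's reaction energy from the methylcarbamoyl member's gives the energy of a formal exchange: the methylcarbamoyl member's reaction forwards, the cyclopropyl member's backwards.

On going from the gas phase to the conductor-like model of toluene the reaction energy of the cyclopropyl member shifts by -1.0 kcal/mol, the one of the methylcarbamoyl member by +0.2 kcal/mol; the difference between the two changes by 1.2 kcal/mol, from -1.5 kcal/mol to -0.3 kcal/mol.

From 211 reactions of this class 242 pairs were formed and counted: the median shift of a reaction energy is 1.0 kcal/mol in size, the median change of a difference 0.3 kcal/mol; eight in ten differences change by 0.6 kcal/mol or less; a lower member can be named in the gas phase in 177 pairs: in the conductor-like model of toluene the same member is lower in 166, the other in none, and the call is too close in 11; the pairs counted for the class include this pair.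

For one more pair from the class, carry the difference in the gas phase over unchanged; eight times out of ten the difference in the conductor-like model of toluene lies within 0.6 kcal/mol of that; the lower member stays the lower in 166 of 177 pairs that can be ranked; a difference changes by 0.3 kcal/mol in the median, a reaction energy on its own shifts by 1.0 kcal/mol: at least twice as much; agreement between the two settings is counted; the accuracy of the continuum model is a separate matter.

For this pair the rule is off by 1.2 kcal/mol, a miss outside the 0.6 kcal/mol that covers eight pairs in ten; the ranking that can be given in the gas phase, with the methylcarbamoyl member lower, is too close to call in the conductor-like model of toluene.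

How often such an estimate holds was counted on some computed cases of the class; for further cases it may hold less often.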